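`C/[C:4](C1OCCO1)=[S+:6]\[O-:5].FC(F)(F)[CH:9]=[CH2:1]`

The reacting atoms form a ring of five atoms, running C4, S6, O5, C9, C1 and back to C4, and the shape of the transition state is endo. The reaction as drawn is `C/[C:4](C1OCCO1)=[S+:6]\[O-:5].FC(F)(F)[CH:9]=[CH2:1]>>C[C@@:4]1(C2OCCO2)[S:6][O:5][C@H:9](C(F)(F)F)[CH2:1]1`. The step drawn here, read from left to right, is a 1,3-dipolar cycloaddition of a sulfine (a thiocarbonyl oxide) to an alkene. The sulfine `C/[C:4](=[S+:6]\[O-:5])C1OCCO1` supplies three of the ring atoms. Its C4 carries a methyl group and a five-membered ring that holds two oxygen atoms, and a double bond joins C4 to S6. S6 bears a formal positive charge, and O5, bonded to S6, bears a formal negative charge. The alkene `[CH2:1]=[CH:9]C(F)(F)F` supplies the other two ring atoms: C9 carries the trifluoromethyl group, and C1 is the methylene end, joined to C9 by a double bond. In the product `C[C@:4]1(C2OCCO2)[CH2:1][C@@H:9](C(F)(F)F)[O:5][S:6]1`, two new bonds stand in the ring, C4-C1 and O5-C9. C4-S6 drops to a single bond, and C1-C9 drops to a single bond. S6-O5 is a single bond as drawn on both sides, and the two formal charges are gone. S6 links C4 to O5, O5 links S6 to C9, and C1 links C9 to C4. Energies and the course of these changes are matters for the calculation. Barriers are counted from the complex of the two partners; unless something else is named they are given in electronic energy, in the gas phase, at B3LYP-D3(BJ)/def2-SVP. The charges are IAO charges and the bond orders are of Wiberg's kind, in the IAO basis.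

Along the path, the atoms to look at are C4 and C1, and O5 and C9. At 25% of the stretch of the path in which the bonds change the electronic energy at B3LYP-D3(BJ)/def2-SVP in the gas phase is 13.0 kcal/mol above the complex of the two partners, with C4-C1 at 2.41 Å (bond order 0.17), O5-C9 at 2.41 Å (0.13). How many stages does the path have? The path has a single stage. Where does the transition state lie? The transition state lies at 46% of the stretch of the path in which the bonds change. How far have the bond changes come at that point? Judged by how far the bond changes have come, the transition state is early. How high is the transition state? The calculation assigns it a barrier of 16.4 kcal/mol in electronic energy above the complex of the two partners at B3LYP-D3(BJ)/def2-SVP in the gas phase. Beside it stands a barrier of 25.2 kcal/mol in electronic energy above the complex of the two partners at ωB97M-V/def2-TZVP//B3LYP-D3(BJ)/def2-SVP in the gas phase. Do C4-C1 and O5-C9 change together or one after the other? C4-C1 reaches half of its change at 51% of the stretch of the path in which the bonds change, and O5-C9 reaches half of its change at 60% of that stretch. Then C4 and C1, and O5 and C9, return to view. At 77% of the stretch of the path in which the bonds change the electronic energy at B3LYP-D3(BJ)/def2-SVP in the gas phase is 0.8 kcal/mol above the complex of the two partners, with C4-C1 at 1.79 Å (bond order 0.84), O5-C9 at 1.89 Å (0.69). At 77% of that stretch the path is not yet at its end: the energy there lies 38.0 kcal/mol above the minimum at the product end of the path. The step has a reaction energy of -37.2 kcal/mol in electronic energy between the minima at the two ends of the path at B3LYP-D3(BJ)/def2-SVP in the gas phase. Oxidised sulfur needs a larger basis than def2-SVP. With the geometries unchanged, a better level, ωB97M-V/def2-TZVP, gives this step a reaction energy of -31.9 kcal/mol.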